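In `C[CH:6]([C:7](O)=[O:4])[C:9](C)(C)O.[OH2:2]>>C[CH:6]([OH:2])[C:7](O)([OH:4])[C:9](C)(C)O`, C6 carries a methyl group and a hydrogen and lies between two carbons: C7, the carboxyl carbon with its hydroxyl group and its double bond to O4, and C9, a tertiary carbon with two methyl groups and a hydroxyl group. The organic reactant is a carboxylic acid of six carbons that also holds a tertiary alcohol group. Its partner is one water molecule, with O2 bearing H2 and a second hydrogen.

The steps of one class all share one pattern of changing bonds between the same elements; in this step a carbon-carbon bond forms, a carbon-oxygen bond forms, a hydrogen-oxygen bond forms, a carbon-carbon bond breaks, a hydrogen-oxygen bond breaks and a carbon-oxygen double bond becomes a single bond; the members are steps that start from two molecules, taken from a public data set and computed anew. For the class it counts which bonds change and which of them share an atom, nothing else in the molecules; no member has more than 10 non-hydrogen atoms.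

What changes in the carbon skeleton? C9-C6 breaks and C7-C9 forms: C9 parts from C6 and is bound to the neighbouring C7.

What does the water do? C6-O2 forms, so the water oxygen takes the place of C9 on C6. O2-H2 breaks and O4-H2 forms: H2 travels from the water oxygen to the carbonyl oxygen. C7-O4 drops to a single bond.

How are the reacting atoms joined at the saddle point? There they form a ring of six atoms: C7, C9, C6, O2, H2 and O4.

What is new in the product? C7 is now the carbon that links C6 and C9, and it bears two hydroxyl groups. C6 bears a new hydroxyl group on O2, beside its methyl group and hydrogen.

On geometries from B3LYP-D3(BJ)/def2-SVP throughout: electronic energies in the gas phase, with barriers from the separated molecules.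

At M06-2X/def2-TZVP this step's barrier is 71.4 kcal/mol, at ωB97M-V/def2-TZVP 71.2 kcal/mol: a move by -0.2 kcal/mol. In its class, 33 steps computed alike, the same change comes to -0.2 kcal/mol in the median and to between -0.8 kcal/mol and +0.6 kcal/mol in eight of ten: this step lies inside that span. The class's median move is small, -0.2 kcal/mol, so it is the allowance that counts; for a next step computed alike expect the barrier at ωB97M-V/def2-TZVP within 0.8 kcal/mol of its barrier at M06-2X/def2-TZVP plus the class's median: the sum lay that near in eight of ten or more of the steps counted. With nothing added this step's barriers at M06-2X/def2-TZVP and at ωB97M-V/def2-TZVP lie 0.2 kcal/mol apart; the class's median added gives a sum of 71.2 kcal/mol, 0.0 kcal/mol away: within the allowance. The 33 steps counted include this step.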